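`O=c1o[cH:7][c:4](-c2ccccc2)[cH:1][cH:5]1.FC(F)(F)[C:8]#[CH:6]>>O=C1O[C@@H:7]2[C:4](c3ccccc3)=[CH:1][C@H:5]1[CH:6]=[C:8]2C(F)(F)F`

`O=c1o[cH:7][c:4](-c2ccccc2)[cH:1][cH:5]1.Br[C:8]#[CH:6]>>O=C1O[C@H:7]2[C:4](c3ccccc3)=[CH:1][C@@H:5]1[CH:6]=[C:8]2Br`

Taken from left to right as drawn, each of the two reactions is a Diels-Alder reaction of a 2-pyrone with an alkyne.

One group separates the two drawings: the trifluoromethyl member has a trifluoromethyl group on C8, and the bromo member has a bromine atom there. On the left-hand side of each reaction stand two molecules. One is the same pyrone in both, a six-membered ring holding an oxygen and a carbonyl carbon. Its phenyl group stands on C4. The other is an alkyne, with hydrogen on C6 and the changed group on C8. On the right-hand side stands one molecule, a bridged bicycle: a six-membered all-carbon ring with an ester link across it. Two bonds are new, C5-C6 and C7-C8. C5 is bonded to the carbonyl carbon and C7 to the ring oxygen, so the ester link now bridges C5 and C7. No bond is gone outright. C5-C1 drops to a single bond, C4-C7 drops to a single bond, C1-C4 rises to a double bond, and the triple bond C6-C8 drops to a double bond. The changed group stands directly on an atom whose bonds change. On the left-hand side C8 is an alkyne carbon. On the right-hand side C8 is a ring carbon, bonded to C7 and double-bonded to C6, and the group is still attached to it.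

For both members the reaction energy is taken between the separate, relaxed molecules of the two sides, right-hand side less left-hand side; lower means further towards the negative; at 1.0 kcal/mol or less apart, two reaction energies are too close to call; the reaction energies compared are electronic ones, for the gas phase; structures are not part of the comparison: reactants and products are those optimised at B3LYP-D3(BJ)/def2-SVP for both levels.

Taken at B3LYP-D3(BJ)/def2-SVP, the reaction energy is -46.6 kcal/mol in the trifluoromethyl member's case and -45.1 kcal/mol in the bromo member's: the trifluoromethyl member is lower in reaction energy by 1.5 kcal/mol.

For the reaction energy at B3LYP-D3(BJ)/def2-TZVP the calculation returns -39.5 kcal/mol for the trifluoromethyl member and -39.4 kcal/mol for the bromo member; neither is named as the lower, since 0.1 kcal/mol is too close to call.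

Subtracting the trifluoromethyl member's reaction energy from the bromo member's gives the energy of a formal exchange: the bromo member's reaction forwards, the trifluoromethyl member's backwards.

Between B3LYP-D3(BJ)/def2-SVP and B3LYP-D3(BJ)/def2-TZVP the shifts in reaction energy are +7.1 kcal/mol for the trifluoromethyl member, +5.7 kcal/mol for the bromo member; the difference was +1.5 kcal/mol and becomes +0.1 kcal/mol: a change of 1.4 kcal/mol.

The count for this class covers 550 pairs built from 320 reactions: a pair's difference changes by a median of 0.6 kcal/mol, against 7.0 kcal/mol for a reaction energy alone, both as sizes; in eight pairs out of ten the change is 1.0 kcal/mol or less; ranking is possible at B3LYP-D3(BJ)/def2-SVP for 430 pairs: at B3LYP-D3(BJ)/def2-TZVP the ranking comes out the same in 391, opposite in none, too close to call in 39; this pair is one of the pairs counted for the class.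

Given a further pair from this class, carry the difference at B3LYP-D3(BJ)/def2-SVP over unchanged; eight times out of ten the difference at B3LYP-D3(BJ)/def2-TZVP lies within 1.0 kcal/mol of that; the lower member stays the lower in 391 of 430 pairs that can be ranked; single reaction energies are shifted at least twice as much, 7.0 kcal/mol against 0.6 kcal/mol in the median; the 1.0 kcal/mol reflects how the differences scatter, not how accurate either level is.

Carried over unchanged, this pair's difference would be off by 1.4 kcal/mol, outside the 1.0 kcal/mol allowed; and a ranking is possible at B3LYP-D3(BJ)/def2-SVP (the trifluoromethyl member lower) but not at B3LYP-D3(BJ)/def2-TZVP.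

How often such an estimate holds was counted on some computed cases of the class; for further cases it may hold less often.

The reaction energies are better taken from ωB97M-V/def2-TZVP, which on the same geometries gives -48.2 kcal/mol for the trifluoromethyl member and -46.9 kcal/mol for the bromo member. By those values the trifluoromethyl member has the lower reaction energy.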